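How far can the median barrier of a class stand in for one of its members? This acyl shift is a case to try it on.

The starting material is `C=NNC(C)=O`, written with labels as `C[C:1](=O)[NH:2][N:4]=[CH2:3]`. An acetyl group hangs on N2 through its carbon C1. N2 carries one hydrogen and is joined to N4, and N4 is doubly bonded to the methylene carbon C3. The product is `C[C:1](=O)[N+:4](=[CH2:3])[NH-:2]`. Reading one drawing against the other, the acetyl carbon has moved from one nitrogen to its neighbour. C1-N4 forms. N2-C1 breaks. The link between the two nitrogens stays, so C1, N2 and N4 are the three atoms among which the move takes place. In the product drawing N4 bears a positive formal charge and holds three partners, namely C1, C3 and N2. N2 is left with its hydrogen and a negative formal charge. The reactant drawing has no formal charges.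

What puts this step into a class with others?

The class is defined by the bonds that form, break and change their bond order (C1-N4 forms, N2-C1 breaks, and C3-N4 changes its bond order), by one reactant molecule and by the RGD1 data set, computed anew at B3LYP-D3(BJ)/def2-SVP; nothing else is shared by rule. The numbers of the class are counted over 38 of the reactions of this class from the RGD1 data set that we have computed anew, each with a path of our own that joins its two ends.

Before the energies, the convention: unless something else is named, an energy here is an electronic energy at ωB97M-V/def2-TZVP on geometries from B3LYP-D3(BJ)/def2-SVP in the gas phase, and a barrier is counted from the minimum at the reactant end of the path. Over those reactions the count yields a median barrier of the class of 57.8 kcal/mol in electronic energy above the minimum at the reactant end of the path. Toward the upper end of the spread stands a 90th-percentile barrier of the class of 72.7 kcal/mol. On the side of the reaction energies the card has a median reaction energy of the class of 20.4 kcal/mol in electronic energy.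

What does the card say for this hydrazone when its own result is held back? Here the class card's estimate of 57.2 kcal/mol for the barrier in electronic energy above the minimum at the reactant end of the path at ωB97M-V/def2-TZVP//B3LYP-D3(BJ)/def2-SVP in the gas phase, made without this reaction, came out 5.7 kcal/mol too low. How good is such an estimate across the class? The test over the class yields a mean absolute error of 16.0 kcal/mol for the card's own estimate of the barrier in electronic energy (the median of the other members), each member left out in turn. As a count, for 11% of the members the left-out estimate lies within two kcal/mol of the calculated barrier.

Now the case itself. For the shift of the acetyl group the calculation finds a barrier of 62.9 kcal/mol in electronic energy above the minimum at the reactant end of the path at ωB97M-V/def2-TZVP//B3LYP-D3(BJ)/def2-SVP in the gas phase. The charge-separated product comes with a reaction energy of 38.3 kcal/mol in electronic energy between the minima at the two ends of the path at ωB97M-V/def2-TZVP//B3LYP-D3(BJ)/def2-SVP in the gas phase. On the position of the saddle point along the path, the transition state is late.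

The lengths remain. How wide is the spread of the breaking bond over the class? It runs from a 10th-percentile N2-C1 length of 1.58 Å at the transition states of the class to a 90th-percentile N2-C1 length of 2.02 Å. For the forming bond, the class card's estimate of 1.73 Å for C1-N4 at the transition state, made without this reaction, came out 0.14 Å too long. For the breaking bond, the class card's estimate of 1.74 Å for N2-C1 at the transition state, made without this reaction, came out 0.08 Å too short. In this reaction's own optimised saddle point, N2-C1 at the transition state, 1.82 Å, is longer than C1-N4, 1.59 Å.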